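Which bonds change in the step `C[C:6](C)=[CH2:5].N#C[CH:4]=O>>C[CH:6](C)[CH2:5][C:4](=O)C#N`, and how high is its barrier? In the alkene, C6 bears two methyl groups and is double-bonded to C5, a terminal methylene carbon with two hydrogens. In the aldehyde, the carbonyl carbon C4 bears the oxygen, a cyano group and the hydrogen H4.

Sorted by what happens to the bonds, this step stands with steps that start from two molecules, from a public data set, recomputed alike, in which likewise a carbon-carbon bond forms, a carbon-hydrogen bond forms, a carbon-hydrogen bond breaks and a carbon-carbon double bond becomes a single bond. The sorting looks at the changing bonds and at which of them share an atom, at nothing beyond in the molecules; the members hold up to 10 non-hydrogen atoms.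

Both molecules are needed for this step, and the change falls on four atoms: C4, C5, C6 and H4. C4-H4 breaks, and H4 passes from the aldehyde to the alkene, where C6-H4 forms on the carbon with the two methyl groups. In the same step C5-C4 forms, a new carbon-carbon bond that joins the methylene end of the alkene to the carbonyl carbon of the aldehyde. C6-C5 drops to a single bond. At the saddle point these reacting atoms form a ring of four atoms. The product is a single molecule in which C6 now bears the former H4, C5 links C6 to C4, and C4 is a ketone carbon that carries the cyano group.

Barriers from the separated molecules, in electronic energy, in the gas phase, on geometries optimised at B3LYP-D3(BJ)/def2-SVP. Between B3LYP/def2-SVP and B3LYP-D3(BJ)/def2-SVP this step's barrier moves by -5.7 kcal/mol: from 43.5 kcal/mol to 37.8 kcal/mol. Among the 86 steps of its class computed alike the median move is -5.7 kcal/mol; between -7.4 kcal/mol and -4.2 kcal/mol lie eight of ten: this step lies inside that span. Take the barrier at B3LYP/def2-SVP of a next step computed alike and add the median of its class; the barrier at B3LYP-D3(BJ)/def2-SVP should lie within 1.7 kcal/mol of that: the sum lay that near in eight of ten or more of the steps counted. Taken as it is, this step's barrier at B3LYP/def2-SVP misses the one at B3LYP-D3(BJ)/def2-SVP by 5.7 kcal/mol; once the median is added the distance is 0.0 kcal/mol (the sum: 37.8 kcal/mol): within the allowance. The 86 steps counted include this step.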